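We start from the bonds, and for that we write the step on the board: `C[C:9](/[CH:1]=[CH:7]\[CH:10]=[C:6](\Br)[CH:8]=[CH2:4])=[CH2:11]>>C/[C:9]1=[CH:1]/[CH:7]=[CH:10]\[C:6](Br)=[CH:8]/[CH2:4][CH2:11]1`. One bond forms, C4-C11, and it joins the two methylene ends of the chain. Nothing is drawn as breaking. Around the new bond the double bonds shift along the chain: C4-C8, C6-C10, C7-C1 and C9-C11 each drop to a single bond; C8-C6, C10-C7 and C1-C9 each rise to a double bond. Bromine stays on C6 and the methyl group stays on C9. The chain closes on itself, and `C/C1=C/C=C\C(Br)=C/CC1` is a ring of eight carbons.

The step drawn here, read from left to right, is an 8 pi electrocyclic ring closure of an octatetraene. The barrier is counted from the lowest conformer of the tetraene; the reactant end of the computed path is a coiled form of the chain that lies above that conformer, so a height counted from that end is smaller and is not the barrier of the reaction.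

Now our questions. How high is the barrier of this step? When we say the barrier, which number do we mean, given that one saddle point carries several? How far apart do the kinds of energy put it?

We need a convention before we write any energy down: energies are given in electronic energy at ωB97M-V/def2-TZVP//B3LYP-D3(BJ)/def2-SVP in the gas phase and a barrier is counted from the reactant at its lowest located minimum, unless something else is named. We take the plain case at the top of the board. The calculation finds a 14.5 kcal/mol barrier at ωB97M-V/def2-TZVP//B3LYP-D3(BJ)/def2-SVP in the gas phase, in electronic energy, above the reactant at its lowest located minimum. That is our reference line, and we now work down the kinds of energy with the same saddle point in front of us.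

We add the zero-point term. With that term in, we note a 14.4 kcal/mol barrier at ωB97M-V/def2-TZVP//B3LYP-D3(BJ)/def2-SVP in the gas phase, in electronic energy with zero-point energy, above the reactant at its lowest located minimum.

The enthalpy of activation is the heat taken up at constant pressure when a mole of reactant goes to the saddle point. For this step we write a 13.8 kcal/mol barrier at ωB97M-V/def2-TZVP//B3LYP-D3(BJ)/def2-SVP in the gas phase, in enthalpy, above the reactant at its lowest located minimum.

Next on the board, the harmonic treatment gives a 15.8 kcal/mol barrier at ωB97M-V/def2-TZVP//B3LYP-D3(BJ)/def2-SVP in the gas phase, in free energy (harmonic, 1 atm), above the reactant at its lowest located minimum. Then we turn to the low modes. Handled after Grimme, they give a 15.3 kcal/mol barrier at ωB97M-V/def2-TZVP//B3LYP-D3(BJ)/def2-SVP in the gas phase, in free energy (low modes after Grimme, 1 atm), above the reactant at its lowest located minimum.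

Last comes the standard state. The harmonic treatment now gives a 15.8 kcal/mol barrier at ωB97M-V/def2-TZVP//B3LYP-D3(BJ)/def2-SVP in the gas phase, in free energy (harmonic, 1 M), above the reactant at its lowest located minimum. The treatment after Grimme now gives a 15.3 kcal/mol barrier at ωB97M-V/def2-TZVP//B3LYP-D3(BJ)/def2-SVP in the gas phase, in free energy (low modes after Grimme, 1 M), above the reactant at its lowest located minimum.

Where does the step lead? The step has a -24.3 kcal/mol reaction energy at B3LYP-D3(BJ)/def2-SVP in the gas phase, in electronic energy, between the minima at the two ends of the path. It also has a -27.1 kcal/mol reaction energy at ωB97M-V/def2-TZVP//B3LYP-D3(BJ)/def2-SVP in the gas phase, in electronic energy, between the minima at the two ends of the path.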